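`Cl[C:3](=[CH2:8])[CH:1]=[O:6].C1C[CH:2]=[CH:4]O1>>Cl[C:3]1=[CH:1][O:6][C@@H:2]2CCO[C@@H:4]2[CH2:8]1`

As drawn, an open chain with an aldehyde group, a chlorine atom and a methylene end meets a five-membered ring holding one oxygen atom and one double bond between carbons. Two bonds form, C8-C4 and O6-C2, and a new six-membered ring is fused onto the old ring.

As to which molecule bears which label, partner A is `[CH2:8]=[C:3](Cl)[CH:1]=[O:6]`, which bears C1, C3, O6 and C8, and partner B is `[CH:2]1=[CH:4]OCC1`, which bears C2 and C4. In the calculation the reactant end of the path is one complex in which the two partners lie side by side.

Reactant end of the path, transition state, product end: in that order, the Wiberg orders (IAO basis, at B3LYP-D3(BJ)/def2-SVP) of the bonds that change: C8-C4 0.00, 0.46, 0.98; O6-C2 0.01, 0.30, 0.92; C3-C1 1.02, 1.33, 1.77; C8-C3 1.84, 1.38, 1.02; C1-O6 1.85, 1.52, 1.06; C4-C2 1.79, 1.38, 0.97.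

C8 is the methylene end of partner A and C4 is the ring carbon of partner B next to the ring oxygen; O6 is the aldehyde oxygen and C2 is the other carbon of the ring's double bond. For these two new bonds among the bonds that form or break the one furthest along at the transition state is C8-C4, which forms, at 46% of its change in bond order; the one least far along is O6-C2, which forms, at 31%.

In e, and once more in the order reactant end of the path, transition state, product end, the labelled atoms bear these IAO charges, at B3LYP-D3(BJ)/def2-SVP: C8 -0.24, -0.23, -0.25; C3 -0.05, -0.09, -0.08; C1 0.25, 0.14, 0.04; O6 -0.39, -0.43, -0.34; C4 0.07, 0.05, 0.09; C2 -0.24, -0.06, 0.08.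

C1 is the aldehyde carbon, placed between O6 and the chlorine-bearing C3, and the largest shift toward negative charge among the labelled atoms on the way to the transition state is C1's: 0.11 e.

C2 is joined to C4 on one side and to a ring methylene group on the other, and the largest shift toward positive charge among the labelled atoms on the way to the transition state is C2's: 0.18 e.

For the five-membered ring with all its atoms, the calculation finds that partner B as a whole bears a net charge of +0.22 e at the transition state: it has given up that much negative charge to the other partner.

Added up over the changing bonds that end at one atom, the Wiberg orders at the reactant end of the path, at the transition state and at the product end come to: C1 (C3-C1 and C1-O6): 2.87, 2.85, 2.83, the same within 0.10 at all three; C2 (O6-C2 and C4-C2): 1.80, 1.68, 1.89, lowest at the transition state.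

The exo transition state, in which the reacting atoms form a ring of six atoms, has a barrier of 24.2 kcal/mol in electronic energy above the separated molecules at ωB97M-V/def2-TZVP//B3LYP-D3(BJ)/def2-SVP in the gas phase.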